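The bonds to make and break in `C[C:8](=[CH:7][CH-:6][N+:4](c1ccc(Br)cc1)=[CH2:2])[CH3:10]>>C[C:8](/[CH:7]=[CH:6]\[N:4](c1ccc(Br)cc1)[CH3:2])=[CH2:10]` are H10-C2, which forms, and H10-C10, which breaks. The step drawn here, read from left to right, is a [1,6] shift of hydrogen from a methyl group, cis to the dipole on the far carbon of the vinyl group, to the methylene end of a vinyl azomethine ylide, giving an N-methyl-1-aminodiene.

The chain joining the two carbons that exchange H10 runs C10, C8, C7, C6, N4, C2. The molecule on the left carries two formal charges, plus on N4 and minus on C6. N4 bears a para-bromophenyl group and is double-bonded to C2, the methylene end, which holds two hydrogens. C7 and C8 share the vinyl double bond. C10 is a methyl carbon on C8, holding H10 and two further hydrogens, and C8 also bears a second methyl group.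

The molecule on the right is uncharged: an open-chain diene with an amine nitrogen at one end. The former H10 is now bonded to C2, which has become a methyl carbon on N4, and C10 is a terminal methylene carbon with two hydrogens. N4-C2 drops to a single bond, and C10-C8 rises to a double bond. C7-C6 rises to a double bond, and C8-C7 drops to a single bond. The new double bond between C7 and C6 is drawn cis, with N4 and C8 on the same side of it.

The level is B3LYP-D3(BJ)/def2-SVP in the gas phase, for geometries and harmonic frequencies too; the two reaction energies told here are taken between the reactant and the product, each at its lowest located minimum, as the product side's energy less the reactant side's; in this class one molecule becomes another. For this step the calculation gives a reaction energy of -24.9 kcal/mol in electronic energy and of -23.1 kcal/mol with zero-point energy: its correction is +1.8 kcal/mol. Zero-point energy is what vibrations hold even at absolute zero, and the correction is its change from the reactant side to the product side; as many molecules leave as entered, and what changes is how stiff the vibrations are. Leaving the class aside and counting all 17,607 computed steps in which one molecule becomes another, none larger than 26 non-hydrogen atoms, 0.0 kcal/mol is the median correction, and from -0.9 kcal/mol to +1.9 kcal/mol lie four in five; for a step whose class is not counted, that gives the rule by the count of molecules: the electronic reaction energy as it stands, margin 1.9 kcal/mol. In this one class 127 steps are counted: median correction +1.0 kcal/mol, four fifths of them between +0.6 kcal/mol and +1.6 kcal/mol; the step told here stands over that range. On a further step of the class the estimate of the reaction energy with zero-point energy is its electronic reaction energy plus 1.0 kcal/mol, with a margin of 0.6 kcal/mol, and at least four in five of the counted corrections lie that near the median; such a margin covers the correction alone and says nothing of how accurate either reaction energy is; this class's margin exceeds half of its median correction (0.6 kcal/mol against 1.0 kcal/mol): four in five counted steps are corrected the same way, by anything from +0.6 kcal/mol to +1.6 kcal/mol, so the class's rule gives the sign rather than the amount. This step by the count of molecules: -24.9 kcal/mol unchanged, against -23.1 kcal/mol from the calculation, a gap of 1.8 kcal/mol, inside the count's margin of 1.9 kcal/mol. Worked with the class's median, -24.9 kcal/mol plus 1.0 kcal/mol comes to -23.9 kcal/mol, which lies 0.8 kcal/mol from the computed -23.1 kcal/mol, outside the class's margin of 0.6 kcal/mol; here the class's rule comes nearer.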